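Bromo member: `C[C:9]1=[C:4](Br)[CH2:7][C:3](=O)[O:1][CH2:6]1>>C[C:9]([C:4](Br)=[CH2:7])=[CH2:6].O=[C:3]=[O:1]`. Fluoro member: `C[C:9]1=[C:4](F)[CH2:7][C:3](=O)[O:1][CH2:6]1>>C[C:9]([C:4](F)=[CH2:7])=[CH2:6].O=[C:3]=[O:1]`.

The two reactions shown share their class: either one, taken from left to right as drawn, is a retro-hetero-Diels-Alder loss of carbon dioxide from a 3,6-dihydro-2-pyranone to a diene.

The bromo member carries a bromine atom on C4, and the fluoro member carries a fluorine atom there. The left-hand side of each reaction is one molecule, a six-membered ring that holds a carbon-carbon double bond and a ring ester group. The right-hand side is two molecules: an open-chain diene bearing the halogen, and carbon dioxide. Two ring bonds are gone on that side, C7-C3 and C6-O1. C7-C4 and C9-C6 rise to double bonds, C4-C9 drops to a single bond, and O1-C3 rises to a double bond in carbon dioxide. The halogen sits on C4 on each side. On the left-hand side C4 is an atom of the C4-C9 double bond, next to C7, one end of the broken C7-C3 bond. On the right-hand side C4 is an atom of the C7-C4 double bond of the diene, bonded to C9.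

A difference of 1.0 kcal/mol or less is too close to call; above that, the lower reaction energy is the more negative or less positive one; gas phase and electronic energy are common to the four reaction energies; both reaction energies are defined alike: the difference between the separate, relaxed molecules of the two sides, with the left-hand side subtracted; at neither level is a structure relaxed again: reactants and products stand as optimised at B3LYP-D3(BJ)/def2-SVP. For the reaction energy at B3LYP-D3(BJ)/def2-SVP the calculation returns 5.9 kcal/mol for the bromo member and 1.7 kcal/mol for the fluoro member; the two differ by 4.2 kcal/mol, with the fluoro member the lower. The bromo member's reaction energy at B3LYP-D3(BJ)/def2-TZVP amounts to -0.6 kcal/mol, the fluoro member's to -4.3 kcal/mol: a difference of 3.7 kcal/mol, and the fluoro member lies lower. Run the fluoro member's reaction forwards and the bromo member's backwards, on paper: the energy of that exchange is the fluoro member's reaction energy less the bromo member's. Putting B3LYP-D3(BJ)/def2-TZVP in place of B3LYP-D3(BJ)/def2-SVP shifts the bromo member's reaction energy by -6.5 kcal/mol and the fluoro member's by -6.0 kcal/mol; the difference reads -4.2 kcal/mol at B3LYP-D3(BJ)/def2-SVP and -3.7 kcal/mol at B3LYP-D3(BJ)/def2-TZVP and so changes by 0.5 kcal/mol. For 387 pairs from 306 reactions of the class, a reaction energy shifts by 6.6 kcal/mol in the median, a difference by 0.3 kcal/mol (sizes only); eight in ten differences change by 0.8 kcal/mol at most; a lower member can be named at B3LYP-D3(BJ)/def2-SVP in 285 pairs: at B3LYP-D3(BJ)/def2-TZVP the same member is lower in 259, the other in none, and the call is too close in 26; this pair is part of that count. Looking ahead to the next pair of this class, take the difference at B3LYP-D3(BJ)/def2-TZVP to be its value at B3LYP-D3(BJ)/def2-SVP: within 0.8 kcal/mol of that value eight times out of ten; in 259 of the 285 ranked pairs the lower member stays the same; single reaction energies are shifted at least twice as much, 6.6 kcal/mol against 0.3 kcal/mol in the median; the 0.8 kcal/mol reflects how the differences scatter, not how accurate either level is. Held against that rule, this pair's difference changes by 0.5 kcal/mol, within the rule's 0.8 kcal/mol; at B3LYP-D3(BJ)/def2-SVP as at B3LYP-D3(BJ)/def2-TZVP, the lower reaction energy belongs to the fluoro member.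

How often such an estimate holds was counted on some computed cases of the class; for further cases it may hold less often.

On the same geometries ωB97M-V/def2-TZVP gives reaction energies of +4.0 kcal/mol for the bromo member and +0.7 kcal/mol for the fluoro member. Whether the step for the bromo member is uphill or downhill therefore depends on the level.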